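What changes, atom by atom, when these two aldehydes join into one ring?

Let us begin with the drawing, where each reacting atom carries its label: `O=C[C:7]([CH:6]=[CH2:8])=[CH2:9].C1CC1[CH:5]=[O:2]>>O=C[C:7]1=[CH:6][CH2:8][C@H:5](C2CC2)[O:2][CH2:9]1`. The step drawn here, read from left to right, is a hetero-Diels-Alder reaction of a diene with a heterodienophile. The diene `[CH2:8]=[CH:6][C:7](=[CH2:9])C=O` has two methylene ends, C8 and C9. Its inner carbon C7 bears an aldehyde group and stands next to C9, while the other inner carbon, C6, bears one hydrogen and stands next to C8. The heterodienophile `[O:2]=[CH:5]C1CC1` is an aldehyde too: O2 is its oxygen, double-bonded to C5, and C5 bears a cyclopropyl group and one hydrogen. The product `O=C[C:7]1=[CH:6][CH2:8][C@H:5](C2CC2)[O:2][CH2:9]1` is a six-membered ring holding one oxygen. Two bonds are new on the product side: C8-C5 forms between the methylene end C8 and the carbonyl carbon C5, and C9-O2 forms between the methylene end C9 and the oxygen. What is gone is a double bond at three places: C5-O2 drops to a single bond, C8-C6 drops to a single bond, and C7-C9 drops to a single bond. C6-C7 rises to a double bond. C5 is a stereocentre in the product, drawn as one enantiomer.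

Electronic energies in the gas phase are used throughout; a reaction energy is the difference between the separate, relaxed molecules of the two sides; the geometries come from B3LYP-D3(BJ)/def2-SVP and stay the same at both levels. From B3LYP/def2-SVP to B3LYP-D3(BJ)/def2-SVP this step's reaction energy goes from -21.5 kcal/mol to -26.9 kcal/mol; the shift is -5.4 kcal/mol. Among the 648 steps counted for this class, the shift has a median of -6.7 kcal/mol, eight of ten from -8.3 kcal/mol to -5.1 kcal/mol; among those counted, this step lies inside that span. For a further step of this class, the class's rule gives that step's reaction energy at B3LYP-D3(BJ)/def2-SVP as the one at B3LYP/def2-SVP less 6.7 kcal/mol, allowing 1.6 kcal/mol, that span's farthest reach from its median; what the margin covers is the shift's spread among the counted steps, not the error of either level. On this step: -21.5 kcal/mol less 6.7 kcal/mol gives -28.2 kcal/mol, against -26.9 kcal/mol at B3LYP-D3(BJ)/def2-SVP; the difference, 1.3 kcal/mol, is inside the margin.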